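A: Begin with the groups at each amide. In `c1nc[c:7]([NH:6][C:4](=[O:5])[C:1]2=[C:3](NC(Nc3oc4c(n3)cccc4)=N[C@H]2c2c(cccc2)Cl)C)cc1`, compound P, the carbonyl carbon C4 is bonded to C1, a member of a six-membered ring holding two nitrogens, and N6 carries H6 and C7 of a pyridine ring.

B: That ring also has a methyl group on C3, a chlorophenyl group on the ring carbon beside C1, and a benzoxazolylamino group on the carbon between its two nitrogens.

A: In `n1(cc(C(F)(F)F)nc1)[C@H:12]([C:11]([NH:13][c:9]1ncc(cc1)C)=[O:8])CC1CCCC1`, compound Q, the carbonyl carbon C11 is bonded to C12, and N13 carries H13 and C9 of a pyridine ring.

B: C12 holds a hydrogen, a cyclopentylmethyl group and the ring nitrogen of an imidazole bearing a trifluoromethyl group. The pyridine ring has a methyl group across from C9.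

A: Alike at the moving part, then: a carbonyl oxygen on one end, and on the other a nitrogen with one hydrogen and one pyridine carbon.

B: In each the step is a rotation around the carbon-nitrogen bond in an N-aryl amide. The contrast on the carbonyl side is that C1 has a double bond to C3, whereas C12 is a saturated carbon. On the nitrogen side, C9 is bonded to the pyridine nitrogen, and one carbon separates C7 from that nitrogen.

A: The molecules differ in more than the groups next to the axis. What supplied the numbers?

B: The neural network potential OrbMol v2 yielded both geometries and energies.

A: What are the energies for the first drawing?

B: Numbers mean gas-phase electronic energy, measured from the first minimum. The computation returns a barrier of 10.3 kcal/mol for compound P and 8.5 kcal/mol for the reverse step of compound P. Each barrier comes from one starting conformer only. The step of compound P ends 1.8 kcal/mol above its start.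

A: What happens around the amide carbonyl?

B: The side of O5 of compound P is held by C7 in the form it leaves and by H6 in the form it reaches. At the transition state the torsion angle O5-C4-N6-H6 of compound P comes to 74°; it is about 180° in the form it leaves and about 5° in the form it reaches. The torsion angle O5-C4-N6-C7 of compound P moves from about -10° through -59° at the saddle point to about -175°. At the transition state both groups on N6 of compound P lean toward O5, one on each face of the carbonyl plane. At the saddle point C4-N6 of compound P comes to 1.45 Å; it is 1.37 Å in the form it leaves and 1.37 Å in the form it reaches. In the form it leaves the angle sum at N6 of compound P is 360°, at the saddle point about 340°, in the form it reaches 360°.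

A: And the neighbouring bonds?

B: A turn about C1-C4 of compound P comes with the motion. The twist about C1-C4 (zero when flat) of compound P is about 25° in the form it leaves, about 10° in the transition structure and about 80° in the form it reaches. C4-C1 of compound P reads 1.46 Å in the transition state, against 1.49 Å in the form it leaves and 1.50 Å in the form it reaches. N6-C7 of compound P turns as well on the way.

A: Now the second drawing, with its pyridine nitrogen beside C9. How does its amide move?

B: The side of O8 of compound Q is held by C9 in the form it leaves and by H13 in the form it reaches. C11-N13 of compound Q reads 1.45 Å in the transition state, against 1.36 Å in the form it leaves and 1.38 Å in the form it reaches. A turn about C9-N13 of compound Q comes with the motion, and the group joined through C11-C12 of compound Q turns as well.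

A: And its energies?

B: The profile has a saddle point 16.2 kcal/mol above the start for compound Q. The end of compound Q lies 8.1 kcal/mol above the start.

A: Set the two barriers side by side.

B: The barrier of compound Q is 5.9 kcal/mol higher than that of compound P.

A: How far does the search behind those barriers reach?

B: One transition state was computed in each molecule, and others may exist.

A: And what stands behind the energies themselves?

B: The potential imitates ωB97M-V with def2-TZVPD.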